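In `C[Si](C)(C)O/[CH:5]=[CH:8]/[CH2:4][O:9][CH:1]=[CH2:7]`, a trimethylsilyloxy group sits on C5, one end of the carbon-carbon double bond between C5 and C8, and C5 also carries one hydrogen. The other end of that double bond, C8, is bonded to the methylene carbon C4, and the silyloxy group and C4 are drawn on opposite sides of the double bond. C4 is bonded to the ether oxygen O9. O9 in turn carries a vinyl group, with C1 as the carbon bonded to oxygen and C7 as its terminal methylene. Every other position on C1, C4, C7 and C8 carries hydrogen. The silyloxy group is therefore the one substituent on the chain that runs from C5 through C8, C4, O9 and C1 to C7, and it stands on an end atom of that chain.

The two ends of this chain become bonded: the new bond C7-C5 forms, and O9-C4 breaks in the same step. The four remaining bonds of the chain change order: C1-O9 rises to a double bond, C4-C8 rises to a double bond, C7-C1 drops to a single bond, and C8-C5 drops to a single bond. At the transition state the reacting atoms form a ring of six atoms, in the shape of a boat.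

The product is `C[Si](C)(C)O[C@H:5]([CH2:7][CH:1]=[O:9])[CH:8]=[CH2:4]`. O9 is now the carbonyl oxygen of an aldehyde at C1, and C7 is a methylene between C1 and C5. The silyloxy group stays on C5, which also carries one hydrogen, C7 and C8 and is drawn as a stereocentre of one configuration. C8 and C4 make up a terminal vinyl group on C5, with C4 as its methylene end.

This reaction's class has a card, which rests on 54 reactions of our own computing; each is, as drawn, a Claisen-type [3,3]-sigmatropic rearrangement of an allyl vinyl or allyl aryl ether, sulfide or amine, and has a path that joins its two ends; all of them are computed here along the path that passes through a boat-shaped saddle point, start from a 6-substituted allyl vinyl ether, and vary in the (E) group on the end carbon of the allyl part. A barrier counts from the minimum at the reactant end of the path; all energies are electronic, at ωB97M-V/def2-TZVP//B3LYP-D3(BJ)/def2-SVP in the gas phase. The card's median barrier is 37.1 kcal/mol, and eight of ten of its barriers lie between 35.6 kcal/mol and 38.0 kcal/mol. How far such an estimate carries, the members show: left out in turn and given the median of the others, they are missed by 0.7 kcal/mol on the mean; for 93% of them the estimate lies within two kcal/mol. The card's estimate for this reaction, made without it, comes to 37.1 kcal/mol. Its calculated barrier is 34.9 kcal/mol. Among the card's barriers this one lies under the lower end of the span that holds eight of ten. The estimate is 2.2 kcal/mol too high; this miss is larger than the card's mean error, 0.7 kcal/mol. At the saddle point, C7-C5: between 2.40 Å and 2.48 Å in eight of ten of the card's reactions, 2.45 Å by the card's estimate, 2.47 Å in the calculation; O9-C4: between 1.98 Å and 2.08 Å in eight of ten of the card's reactions, 2.03 Å by the card's estimate, 2.11 Å in the calculation. Judged by how far the bond changes have come, the transition state is central.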